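`CO[c:10]1[n:11][n:7][cH:3][n:4][n:5]1.[CH:2]#[CH:1]`

A methoxy group sits on C10 of the six-membered ring of `CO[c:10]1[n:11][n:7][cH:3][n:4][n:5]1`, a ring of four nitrogen atoms and two carbon atoms, and N5 and N11 are the ring neighbours of C10. Across the ring, C3 carries a hydrogen and has N4 and N7 as its neighbours. The partner `[CH:2]#[CH:1]` has one hydrogen on each of C1 and C2, which are joined by a triple bond. The reaction as drawn is `CO[c:10]1[n:11][n:7][cH:3][n:4][n:5]1.[CH:2]#[CH:1]>>CO[C@:10]12[N:11]=[N:7][C@H:3]([N:4]=[N:5]1)[CH:1]=[CH:2]2`. The step drawn here, read from left to right, is a Diels-Alder reaction of an azine with an alkyne. Two bonds form: C10-C2 and C3-C1. In the azine ring, C10-N5, C10-N11, N4-C3 and N7-C3 each drop to a single bond, and N5-N4 and N11-N7 each rise to a double bond. C2-C1, a triple bond in the alkyne, is drawn as a double bond in the product. The product `CO[C@:10]12[CH:2]=[CH:1][C@H:3]([N:7]=[N:11]1)[N:4]=[N:5]2` is bicyclic: C10 and C3 are its bridgeheads, linked by three two-atom bridges. C10 now bears the methoxy group, N5, N11 and C2; C3 bears its hydrogen, N4, N7 and C1. On geometries from B3LYP-D3(BJ)/def2-SVP throughout: electronic energies in the gas phase, with barriers from the separated molecules. The barrier of this step: 16.2 kcal/mol at B3LYP-D3(BJ)/def2-SVP; 19.8 kcal/mol at ωB97M-V/def2-TZVP; the move, +3.6 kcal/mol. In its class 182 steps are computed alike, median move +4.5 kcal/mol; the middle eight tenths reach from +3.6 kcal/mol to +5.9 kcal/mol: this step lies at the lower edge of that span. What carries over to a next step computed alike is the barrier at B3LYP-D3(BJ)/def2-SVP plus the class's median, with an allowance of 1.4 kcal/mol, as an estimate of the barrier at ωB97M-V/def2-TZVP: eight of ten or more of the steps counted came within the allowance. Before anything is added, this step's two barriers stand 3.6 kcal/mol apart; adding the median gives 20.7 kcal/mol and leaves 0.9 kcal/mol: within the allowance. This step is itself among the 182 steps counted.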